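Start with what the forecaster could see, and what it could not. It had the structures, the list of bonds that change, the level, the medium and the question; it had no number from the calculation. You are in that seat now. Here is the reaction as drawn: `C1c2cc(Cn3c(c(nc3CCCC)CO)Cl)ccc2C[C@](C)(C1)[C@@]([NH2+:5]CCC)([O-:3])OCC(F)(F)F.[O:6]=[c:4]1[nH:9]cccc1>>c12cc(ccc2C[C@@](CC1)(C)[C@@]([OH:3])(OCC(F)(F)F)[NH:5]CCC)Cn1c(Cl)c(CO)nc1CCCC.c1ccc[n:9][c:4]1[OH:6]`. The step is a proton relay by way of 2-pyridone which converts a zwitterionic tetrahedral adduct into the neutral one.

What can you read off? In the substrate, O3 carries the negative formal charge and N5 the positive one, both on the same carbon, and N5 bears H5. In the pyridone, N9 bears H9 and C4 is double-bonded to O6. Two bonds form, O3-H9 and H5-O6, and two break, N5-H5 and N9-H9. In the products O3 bears the former H9, O6 bears the former H5, and N5 and N9 have each given up a proton. What can you not read off? Any energy, any distance.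

So how did the forecaster go on? The forecaster reasoned that the charge-separated substrate was very unstable in the gas phase. It reasoned that the oxide was a strong base and that the ammonium proton was unusually acidic. It expected that neutralising the adjacent charges would release a great deal of energy even after paying for the hydroxypyridine tautomer, which it mistook for the less favourable one; in the gas phase the free hydroxypyridine is slightly more stable than the pyridone. The forecaster concluded that the step should be strongly exothermic. It pictured the two molecules as a preorganised cyclic arrangement. It reasoned that heavy atoms would need to move very little, and it guessed its barrier from that. The forecaster thought the oxide was the hungriest site, so H9 should run toward O3 ahead of H5. It expected charge to build on the pyridone, and it reasoned that this charge would then pull H5 from N5. With so exothermic a step, the transition state should be early with respect to H5. It therefore expected N5-H5 to be stretched and H5-O6 to be long at the transition state.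

Now the calculation. The neural network potential OrbMol v2 produced the coordinates and energies. Gas-phase electronic energy is meant, counted from the starting minimum; at the reactant end the molecules form a single complex. How high is the climb? The calculation arrives at a barrier that comes to 6.2 kcal/mol. The blind guess of 2.0 kcal/mol for the barrier lies 4.2 kcal/mol under the calculated value. Just one starting arrangement and conformer of the partners was followed.

Now look at the bonds, one proton at a time. The Wiberg bond orders are those of GFN2-xTB. Take H9, the proton that N9 gives up. Where the pyridone holds it, the computation yields N9-H9 at 1.05 Å at the start of the path, against an N9-H9 distance of 1.37 Å at the transition state. Beside that stands N9-H9 with a bond order of 0.34. At O3 the optimised structures show O3-H9 of length 1.13 Å in the transition state and an O3-H9 distance of 0.99 Å at the path's product end. For the bond order, note O3-H9 with a bond order of 0.53 at the transition state. The pyridone ring adds O6-C4 with a bond order of 1.35.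

Now H5, the proton that leaves N5. The bond order gives N5-H5 with a bond order of 0.63. N5-H5 at the saddle, 1.14 Å, is shorter than N9-H9, 1.37 Å. And its own distances? You have an N5-H5 separation of 1.04 Å at the path's reactant end, against an N5-H5 distance of 1.14 Å in the transition structure. The guess of 1.13 Å for N5-H5 is 0.01 Å shorter than the calculated value.

One bond remains: what does O6 do with H5? Here you meet H5-O6 with a bond order of 0.25. The calculation places an H5-O6 distance of 1.00 Å in the path's last minimum beside H5-O6 measuring 1.41 Å at the saddle point. The guess of 1.50 Å for H5-O6 is 0.09 Å longer than the calculated value. The potential imitates ωB97M-V/def2-TZVPD. The energy of the saddle point was lowered by three tenths of a kcal/mol, a shift fitted to DFT on similar steps. The electronic energies include no zero-point energy, while a hydrogen moves in this step.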